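Look at what sits on each atom of the small ring in `COc1ccc([N:7]2[CH2:5][C:9]2(C#N)C#N)cc1`. N7 carries a para-methoxyphenyl group and no hydrogen. C5 is a plain methylene carbon with two hydrogens. C9, its neighbour, carries two cyano groups and no hydrogen at all. How big is the ring? Three atoms: N7, C5 and C9, each bonded to the other two. A ring of three atoms with one nitrogen in it is an aziridine. Its two carbons carry different groups, hydrogens on C5 and cyano groups on C9.

Now you can read the step as drawn: `COc1ccc([N:7]2[CH2:5][C:9]2(C#N)C#N)cc1>>COc1ccc([N+:7](=[CH2:5])[C-:9](C#N)C#N)cc1`. What has happened on the right-hand side? The ring is gone. C9-C5 breaks, and C5 and C9 now stand apart, each joined to N7 alone among the three ring atoms. That leaves an open chain of three atoms with the nitrogen in the middle. N7-C5 rises to a double bond, and C5 becomes a terminal methylene group. N7 bears a formal positive charge and C9 a formal negative charge. The two cancel, so the molecule as a whole stays neutral.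

Which atoms that were apart become bonded? None: N7 keeps both its carbons, and the step makes no new connection. Does anything else change? The aryl ring with its methoxy group stays on N7, the two cyano groups stay on C9, and the two hydrogens stay on C5. You can do the electron bookkeeping for the drawn structures with two arrows. The pair of C9-C5 ends on C9 as a lone pair, and the lone pair of N7 ends between N7 and C5. One bond breaks, one bond changes its order, and one molecule goes to one molecule. How much energy does it take to reach the saddle point on the way?

Each number in a solvent rests on single points at the gas-phase geometries, in electronic energy at B3LYP-D3(BJ)/def2-SVP, and is set against the gas phase; the barrier is counted from the minimum at the reactant end of the path; up to 0.5 kcal/mol counts as about the same. For this ring opening the calculation finds a barrier of 23.8 kcal/mol in the gas phase. With the conductor-like model, acetonitrile lowers the barrier by 1.9 kcal/mol; toluene lowers it by 0.9 kcal/mol. With SMD, acetonitrile lowers the barrier by 1.8 kcal/mol; toluene lowers it by 1.3 kcal/mol. The conductor-like model and SMD lie within 0.5 kcal/mol of each other in the barrier, for each solvent. The charges are IAO charges. The labelled atoms are the ring nitrogen N7, the methylene carbon C5 and the dicyano carbon C9, and at them C9-C5 breaks and N7-C5 rises to a double bond. The labelled atoms bear 0.14 e less charge, whatever its sign, at the transition state than at the reactant end of the path. Take 100 steps computed alike whose labelled atoms bear over 0.10 e less charge, signs aside, at the transition state: acetonitrile in the conductor-like model lowers the barrier in 31 of them, leaves it about the same in 36 and raises it in 33; this step is among the 31 with the lower barrier; in SMD acetonitrile lowers this step's barrier. On the same geometries the more reliable ωB97M-V/def2-TZVP gives this step a gas-phase barrier of 31.7 kcal/mol.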